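What could the forecaster see, and what was hidden? It saw the drawn reactant `C=[CH:9]/[N:2]=[C:1](/N)[NH:3]N`, the two products `N[C:1]#[N:2]` and `C=[CH:9][NH:3]N`, and the list of bonds that change. It saw no energy, no length and no bond order from the calculation.

What do the structures say by themselves? In the reactant C9, the inner carbon of the vinyl group, is bonded to N2, and N2 is doubly bonded to C1. C1 also carries an amino group and N3, and N3 carries a further amino group. In the products C9 sits on N3, and C1 and N2 make up a cyano group. N3-C9 forms. C9-N2 breaks. N3-C1 breaks. The four reacting atoms C9, N2, C1 and N3 make a ring of four atoms at the transition state.

How high did the forecaster think the barrier would be? The forecaster reasoned that a four-centre shift gives poor orbital overlap at the migrating carbon. It reasoned that the vinyl group could not bridge the ring as an allyl group would. The barrier should therefore be that of a thermal four-centre shift. The forecaster expected some relief from the strongly bound cyano group that leaves and from the two amino groups.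

Where did it put the transition state? The forecaster judged the two sides to be close in energy, so that the transition state should be central. It expected the bond from C9 to N2 to be largely broken and stretched. It expected the bond from N3 to C1 to be less advanced, since the forecaster thought the cyano group would consolidate only once the carbon had begun to depart.

The energies are electronic energies at B3LYP-D3/TZVP in the gas phase, each side as the set optimised it, each molecule on its own: the energies and the saddle point come from the RGD1 data set, which assigned the saddle point to this reaction with a trained classifier and reports no path followed from it at a DFT level. Ours are the bond orders (Wiberg, IAO basis) and the IAO charges, at B3LYP-D3(BJ)/def2-SVP on the set's geometries.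

What does the ring look like at the saddle point? The calculation gives N3-C9 at 1.64 Å and C9-N2 at 1.88 Å and N3-C1 at 1.50 Å at the transition state. On the bond orders of the two breaking bonds: the bond order of N3-C1 at the transition state, 0.84, is larger than that of C9-N2, 0.50. The fourth side of the ring is C1-N2 with a bond order of 1.93 at the transition state.

How far has each bond changed there? On the shares: N3-C9 has made 63% of its change in bond order, C9-N2 has made 55% of its change in bond order, and N3-C1 has made 27% of its change in bond order. Over all three: the three forming and breaking bonds have made 48% of their change in bond order on average.

What are the energies? The calculation gives an 81.2 kcal/mol barrier above the reactant. Between the two sides it gives a 21.7 kcal/mol reaction energy. For the back reaction it gives a 59.5 kcal/mol reverse barrier above the separate products. At this level, the step to the separate products is more uphill than the forecaster's guess of two sides close in energy.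

What became of the forecast, item by item? On the barrier: the blind forecast of 42.0 kcal/mol for the barrier came out 39.2 kcal/mol too low. On the place of the transition state: the blind forecast that the transition state would be central holds: this is a central transition state. On the bond to the vinyl carbon: the blind forecast of 1.95 Å for C9-N2 at the transition state came out 0.07 Å too long, which counts as a hit. On the bond to the amidine carbon: the forecast of 1.75 Å for N3-C1 came out 0.25 Å too long.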